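Start with the drawing: `O=[C:1]=[CH:7]/[CH:9]=[C:8](/c1ccco1)[CH:2]=[CH2:6]>>O=[C:1]1[CH2:6][CH:2]=[C:8](c2ccco2)[CH:9]=[CH:7]1`. The furyl group sits on C8, in the middle of the open chain, and a vinyl group made of C2 and C6 sits on that carbon too. One end of the chain is C1, the ketene carbon that carries the oxygen, with C7 next to it and C9 between C7 and C8. The other end is C6, a bare methylene carbon with only hydrogens on it. The furyl ring itself takes no part in the bond changes as drawn.

The step drawn here, read from left to right, is a six-electron ring closure of a dienylketene to a cyclohexa-2,4-dienone.

Compare the two sides of the arrow and the bookkeeping is plain. C1-C6 is the new bond, and it closes a ring of six carbons: C1, C6, C2, C8, C9 and C7. C2-C6 drops to a single bond, C9-C8 drops to a single bond and C1-C7 drops to a single bond. C8-C2 rises to a double bond, and C7-C9 rises to a double bond. C1 ends up as a ketone carbon in the ring, and the furyl group stays on C8, now a ring atom.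

The saddle point of this closure and the minima on both sides were optimised at B3LYP-D3(BJ)/def2-SVP. Every other level here is a single point on those structures. A chemist who picks up a paper sees one barrier at one level. How high is this barrier at the level of the geometry? What do the other levels give for this saddle point? And how far does each one stand from the first?

Unless something else is named, an energy here is an electronic energy at B3LYP-D3(BJ)/def2-SVP in the gas phase, and a barrier is counted from the minimum at the reactant end of the path. The calculation starts from a 7.0 kcal/mol barrier in electronic energy above the minimum at the reactant end of the path at B3LYP-D3(BJ)/def2-SVP in the gas phase. A first single point yields an 8.1 kcal/mol barrier in electronic energy above the minimum at the reactant end of the path at B3LYP-D3(BJ)/def2-TZVP//B3LYP-D3(BJ)/def2-SVP in the gas phase. A second yields a 9.9 kcal/mol barrier in electronic energy above the minimum at the reactant end of the path at ωB97X-D/def2-SVP//B3LYP-D3(BJ)/def2-SVP in the gas phase. A third brings a 10.8 kcal/mol barrier in electronic energy above the minimum at the reactant end of the path at ωB97X-D/6-311+G(d,p)//B3LYP-D3(BJ)/def2-SVP in the gas phase. A fourth brings a 10.8 kcal/mol barrier in electronic energy above the minimum at the reactant end of the path at M06-2X/6-311+G(d,p)//B3LYP-D3(BJ)/def2-SVP in the gas phase.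

Now the other end of the path, where the open chain has become the ring of `O=C1C=CC(c2ccco2)=CC1`. What energy separates the two minima at each level? The step comes with a reaction energy in electronic energy between the minima at the two ends of the path at B3LYP-D3(BJ)/def2-SVP in the gas phase that comes to -27.4 kcal/mol. The first single point comes out with a reaction energy in electronic energy between the minima at the two ends of the path at B3LYP-D3(BJ)/def2-TZVP//B3LYP-D3(BJ)/def2-SVP in the gas phase that comes to -24.8 kcal/mol. The second comes out with a reaction energy in electronic energy between the minima at the two ends of the path at ωB97X-D/def2-SVP//B3LYP-D3(BJ)/def2-SVP in the gas phase that comes to -30.5 kcal/mol. The third gives a reaction energy in electronic energy between the minima at the two ends of the path at ωB97X-D/6-311+G(d,p)//B3LYP-D3(BJ)/def2-SVP in the gas phase that comes to -28.5 kcal/mol. The fourth gives a reaction energy in electronic energy between the minima at the two ends of the path at M06-2X/6-311+G(d,p)//B3LYP-D3(BJ)/def2-SVP in the gas phase that comes to -26.2 kcal/mol.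

Back to the barrier, and to what each change of level does to it. For the first pair of levels, going from B3LYP-D3(BJ)/def2-SVP to ωB97X-D/def2-SVP//B3LYP-D3(BJ)/def2-SVP, in electronic energy in the gas phase, raises the barrier, counted from the minimum at the reactant end of the path, by 2.9 kcal/mol. For the next pair, going from B3LYP-D3(BJ)/def2-SVP to ωB97X-D/6-311+G(d,p)//B3LYP-D3(BJ)/def2-SVP, in electronic energy in the gas phase, raises the barrier, counted from the minimum at the reactant end of the path, by 3.7 kcal/mol. And for the last pair, going from B3LYP-D3(BJ)/def2-SVP to M06-2X/6-311+G(d,p)//B3LYP-D3(BJ)/def2-SVP, in electronic energy in the gas phase, raises the barrier, counted from the minimum at the reactant end of the path, by 3.8 kcal/mol.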